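Let us begin with the drawn structures, here on the board: `c1occc1C(/[CH:8]=[CH:2]/CCc1ccccc1)=O.[CH:3]1=[CH:9][CH:6]=[CH:4]C1.c1(Nc2c(c(c2Nc2ccccc2)=O)=O)ccccc1>>[CH:6]1[C@@H:4]2C[C@@H:3]([C@@H:2]([C@H:8]2C(=O)c2ccoc2)CCc2ccccc2)[CH:9]=1.c1(c(c(=O)c1Nc1ccccc1)=O)Nc1ccccc1`. The substrate carries a ketone between a furan ring and the double bond joining C8 and C2, with C8 attached to the carbonyl carbon. C2 bears a chain of two methylene groups that ends in a phenyl ring. The cyclopentadiene has its double bonds at C3-C9 and C6-C4, joined through C9-C6, and its methylene group links C3 and C4. The diphenylsquaramide stands unchanged on both sides of the arrow. Across the arrow, C2-C3 forms and C8-C4 forms as new bonds. C8-C2 drops to a single bond, C3-C9 becomes single and C6-C4 turns into a single bond, while C9-C6 turns into a double bond.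

Read left to right, the step is a Diels-Alder reaction of an unsaturated carbonyl compound with a squaramide beside it.

What would somebody expect from these drawings? The forecaster was given the structures, the changing bonds, the method and the questions, and no number. The forecaster reasoned that the diphenylsquaramide would act as a double donor to the ketone oxygen. The forecaster thought this should polarise the carbonyl group and lower the acceptor orbital of the enone. The forecaster expected the largest coefficient of that orbital on C2. Density from the diene should collect as enolate character on the carbonyl group, and the diphenylsquaramide should stabilise that charge. The forecaster concluded that C2-C3 would be clearly shorter than C8-C4 at the transition state. The chain on C2 should narrow that gap slightly and add to the barrier. The forecaster judged that the diphenylsquaramide should take some height off the barrier of an unassisted enone. The forecaster pictured a moderately activated dienophile for the two lengths.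

Now we open the calculation. Coordinates and energies were taken from OrbMol v2 (a neural network potential). The potential aims to copy ωB97M-V with def2-TZVPD. Geometries and energies both include a correction from a small network taught on similar steps at the potential's target DFT level. The measure is gas-phase electronic energy, from the minimum at the start of the path; at the reactant end the molecules form a single complex.

How high is the step? The calculation yields a barrier of 17.6 kcal/mol. The blind guess of 12.5 kcal/mol for the barrier was 5.1 kcal/mol too low. The product side comes in with a reaction energy of -20.2 kcal/mol, between the path's two minima, the products lying together as one complex. The start is one located arrangement of the partners, in one conformer, which need not be the lowest.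

Next we turn to the geometry, and we write the new bonds of the product on the board: a C2-C3 distance of 1.56 Å at the path's end and a C8-C4 distance of 1.58 Å at the path's product end. At the saddle point, the optimised structure has a C2-C3 separation of 2.02 Å at the saddle. The guess of 2.10 Å for C2-C3 lay 0.08 Å too long.

Before the other distance, we look at the bonding around the reacting atoms. The bond orders are of Wiberg's kind, computed with GFN2-xTB. The saddle point shows a C2-C3 bond order of 0.42 in the transition state and a C8-C4 bond order of 0.18. In the substrate's part of that structure we read a C8-C2 bond order of 1.40. The cyclopentadiene's part has a C3-C9 bond order of 1.40, a C9-C6 bond order of 1.38 and a C6-C4 bond order of 1.54.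

That leaves the remaining distance, where the saddle point has a C8-C4 separation of 2.50 Å in the transition state. The forecast of 2.60 Å for C8-C4 lay 0.10 Å too long. A hydrogen bond that is not drawn joins a hydrogen on nitrogen of the diphenylsquaramide to a carbonyl oxygen (two bonds from C8) at all three points. A hydrogen bond that is not drawn joins another hydrogen on nitrogen of the diphenylsquaramide to a carbonyl oxygen (two bonds from C8) at all three points. The carbonyl group on the alkene lies away from the diene (exo), and the other approach is not told here.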